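`COC[C@@H:8]1[CH:2]=[CH:9][CH2:4][O:5][S@:6]1=O>>COC/[CH:8]=[CH:2]/[CH:9]=[CH2:4].O=[S:6]=[O:5]`

`N#Cc1cccc([C@H:8]2[CH:2]=[CH:9][CH2:4][O:5][S@@:6]2=O)c1>>N#Cc1cccc(/[CH:8]=[CH:2]/[CH:9]=[CH2:4])c1.O=[S:6]=[O:5]`

As drawn, from left to right, either reaction is a retro-hetero-Diels-Alder loss of sulfur dioxide from a sultine to a diene.

The single change between the two structures is the group on C8: a methoxymethyl group in the methoxymethyl member, a 3-cyanophenyl group in the 3-cyanophenyl member. The methoxymethyl group is joined to C8 through its methylene carbon, and its oxygen carries a methyl group. The 3-cyanophenyl group is a benzene ring joined to C8 through one ring carbon, with a cyano group meta to that carbon. Each reactant is a cyclic sulfinate ester with a ring of six atoms: C8, C2, C9, C4, O5 and S6. C2 and C9 share the carbon-carbon double bond of the ring, C4 is a methylene carbon, and S6 bears one further oxygen outside the ring. C8 and S6 are stereocentres. The bond changes are the same in the two members. C8-S6 breaks and C4-O5 breaks, and the ring falls into two fragments. C8-C2 rises to a double bond, C9-C4 rises to a double bond, C2-C9 drops to a single bond, and O5-S6 rises to a double bond. The varied group therefore sits directly on an atom that loses a bond, and it stays on C8 in the product. One product is sulfur dioxide, built from S6, O5 and the outer oxygen. The other is a diene on the chain C8, C2, C9, C4, with a trans double bond at C8 and a methylene end at C4.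

Either member's barrier starts from the reactant at its lowest located minimum; the barriers are given in electronic energy, in the gas phase; one set of geometries, from B3LYP-D3(BJ)/def2-SVP, serves both levels; which barrier is the lower is said only for gaps over 1.0 kcal/mol. The methoxymethyl member's barrier stands at 20.7 kcal/mol and the 3-cyanophenyl member's at 17.8 kcal/mol at B3LYP-D3(BJ)/def2-SVP; the 3-cyanophenyl member's is the lower by 2.9 kcal/mol. At B3LYP-D3(BJ)/def2-TZVP the calculation gives 15.8 kcal/mol for the methoxymethyl member and 14.3 kcal/mol for the 3-cyanophenyl member: the 3-cyanophenyl member has the lower barrier, by 1.5 kcal/mol. From B3LYP-D3(BJ)/def2-SVP to B3LYP-D3(BJ)/def2-TZVP the methoxymethyl member's barrier moves by -4.9 kcal/mol and the 3-cyanophenyl member's by -3.5 kcal/mol; taken as the 3-cyanophenyl member's barrier less the methoxymethyl member's, the gap is -2.9 kcal/mol at B3LYP-D3(BJ)/def2-SVP and -1.5 kcal/mol at B3LYP-D3(BJ)/def2-TZVP, a move of 1.4 kcal/mol. For the 240 pairs counted in this class, which 221 reactions make up, a single barrier moves by a median of 4.4 kcal/mol, the gap of a pair by a median of 0.3 kcal/mol, signs left aside; eight of ten gaps stay within 1.0 kcal/mol; of the 117 pairs whose gap is called at B3LYP-D3(BJ)/def2-SVP, the order at B3LYP-D3(BJ)/def2-TZVP is the same in 105, the reverse in none and too close to call in 12; the count takes in this pair too. Where a further pair of the class comes in, what the gap is at B3LYP-D3(BJ)/def2-SVP serves as the estimate at B3LYP-D3(BJ)/def2-TZVP, and eight of ten stay within 1.0 kcal/mol of that; a single barrier is another matter: its median move, 4.4 kcal/mol, is at least twice the gap's, 0.3 kcal/mol; what is counted is what the change of level does to a pair's gap, not the error of either level. Worked on this pair: a move of 1.4 kcal/mol, beyond the allowance of 1.0 kcal/mol; the 3-cyanophenyl member has the lower barrier at B3LYP-D3(BJ)/def2-SVP and at B3LYP-D3(BJ)/def2-TZVP alike: the order holds.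

How often such an estimate holds was counted on some computed cases of the class; for further cases it may hold less often.

With the geometries unchanged, a better level, ωB97M-V/def2-TZVP, gives barriers of 25.9 kcal/mol for the methoxymethyl member and 25.7 kcal/mol for the 3-cyanophenyl member. By those values the two barriers are too close to rank.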